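Which bonds have to be made and broken in `C[C:9](=[CH2:1])[CH2:6][S@@:8](C)=[N:5]C(=O)C1CCC1>>C[C:9]([CH2:1][N:5](C(=O)C1CCC1)[S:8]C)=[CH2:6]`? C1-N5 forms and C6-S8 breaks.

The step drawn here, read from left to right, is a [2,3] rearrangement of an allyl sulfilimine to an N-allyl sulfenamide.

What does the reactant hold at its reacting atoms? Sulfur S8 is a stereocentre as drawn, with three neighbours: a methyl group, the methylene carbon C6 and, by a double bond, the nitrogen N5. N5 bears a carbonyl group, and the carbon of that carbonyl group is attached to a four-membered carbocycle, a cyclobutane ring. The allyl chain runs from C6 through C9 to C1. C9 bears a methyl group and is joined by a double bond to the terminal methylene carbon C1.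

What happens in the carbon chain? C9-C6 rises to a double bond, and C1-C9 drops to a single bond.

What is new in the product, `[CH2:6]=[C:9](C)[CH2:1][N:5]([S:8]C)C(=O)C1CCC1`? C1 is now attached to N5, and N5 bears three single bonds, to C1, S8 and the carbonyl carbon. S8 has two neighbours and is no longer a stereocentre, while C6 is now the terminal methylene carbon.

Counted from the reactant at its lowest located minimum: electronic energies, gas phase, geometries from B3LYP-D3(BJ)/def2-SVP throughout.

At B3LYP-D3(BJ)/def2-SVP this step's barrier is 14.0 kcal/mol, at B3LYP-D3(BJ)/def2-TZVP 17.7 kcal/mol: a move by +3.7 kcal/mol.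

In its class 70 steps are computed alike, median move +3.6 kcal/mol; eight of ten of those steps lie between +2.7 kcal/mol and +4.5 kcal/mol: this step lies inside that span.

For a next step computed alike, put the B3LYP-D3(BJ)/def2-TZVP barrier at the B3LYP-D3(BJ)/def2-SVP barrier plus the class's median, allowance 0.9 kcal/mol: of the steps counted, eight of ten or more bear that out.

If nothing is added, this step's barrier at B3LYP-D3(BJ)/def2-SVP is 3.7 kcal/mol off the one at B3LYP-D3(BJ)/def2-TZVP; with the median added the sum reads 17.6 kcal/mol and misses by 0.1 kcal/mol: within the allowance.

This step is one of the 70 steps counted. With the geometries unchanged, a better level, ωB97M-V/def2-TZVP, gives this step a barrier of 25.4 kcal/mol.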